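Question: what happens to the bonds in `COc1ccc([C:2]2=[N:5][C@@H:7](C)[CH2:9]2)cc1>>COc1ccc([C:2](/[N:5]=[CH:7]/C)=[CH2:9])cc1`, and how high is the barrier of this step?

The bond that has to break is C9-C7. No new bond forms between atoms that were apart, and the other changes are shifts of bond order. C9-C2 rises to a double bond, N5-C7 rises to a double bond, and C2-N5 drops to a single bond. As drawn, from left to right, this step is a four-electron ring opening of a 1-azetine.

The reactant holds a ring of four atoms, and that ring is open in the product. C2 carries the phenyl ring, whose methoxy group stands opposite the point of attachment. C7 carries a methyl group and a hydrogen and is a stereocentre as drawn. C9 is a methylene group, bonded in the reactant to both C2 and C7. In the product, C9 is the terminal carbon of a double bond to C2, and C7 is double-bonded to N5 and keeps its methyl group.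

By bond order is meant the Wiberg bond order in the IAO basis, by charge the IAO charge, at B3LYP-D3(BJ)/def2-SVP. Three questions are open. How far has C9-C7 stretched at the transition state? Where do the other three bonds stand there? What happens to the charge at the two ends of the breaking bond?

The optimised saddle point has a single imaginary frequency of 632i cm-1. The reactant has a C9-C7 distance of 1.56 Å at the reactant end of the path, and the saddle point has a C9-C7 distance of 2.12 Å at the transition state. The same bond carries a bond order of 0.57 for C9-C7, and C9-C7 has made 45% of its change in bond order. Around the rest of the ring, the structure shows a bond order of 1.30 for C9-C2, a bond order of 1.34 for N5-C7 and a bond order of 1.49 for C2-N5.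

Now the two ends of the breaking bond. The methylene carbon has a charge of -0.30 e on C9 at the reactant end of the path and a charge of -0.37 e on C9 at the transition state. The carbon bearing the methyl group has a charge of 0.03 e on C7 at the reactant end of the path and a charge of 0.07 e on C7 at the transition state.

Where between reactant and product does this structure lie? This is a central transition state, and the path runs in one stage.

How high is the climb? Barriers are counted from the minimum at the reactant end of the path; unless something else is named they are given in electronic energy, in the gas phase, at ωB97M-V/def2-TZVP//B3LYP-D3(BJ)/def2-SVP. In the calculation, keeping the structures of the saddle point and of the minima on both sides as B3LYP-D3(BJ)/def2-SVP gave them, the barrier in electronic energy above the minimum at the reactant end of the path in the gas phase is 32.4 kcal/mol at B3LYP-D3(BJ)/def2-SVP, 30.8 kcal/mol at B3LYP-D3(BJ)/def2-TZVP, 34.9 kcal/mol at M06-2X/6-311+G(d,p), 34.0 kcal/mol at PBE0-D3(BJ)/def2-TZVP and 35.1 kcal/mol at ωB97M-V/def2-TZVP.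

What does a surrounding medium do to that climb? For the polar case, going from the gas phase to the SMD (solvation model based on density) continuum model of acetonitrile at B3LYP-D3(BJ)/def2-SVP, in electronic energy, raises the barrier, counted from the reactant at its lowest located minimum, by 1.1 kcal/mol. For the other medium, going from the gas phase to the SMD (solvation model based on density) continuum model of toluene at B3LYP-D3(BJ)/def2-SVP, in electronic energy, moves the barrier, counted from the reactant at its lowest located minimum, by 0.8 kcal/mol, which counts as about the same.

Where does the step end? The calculation finds a 0.0 kcal/mol reaction energy in electronic energy between the minima at the two ends of the path at ωB97M-V/def2-TZVP//B3LYP-D3(BJ)/def2-SVP in the gas phase.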